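The reaction as drawn is `C[C@@H:5](c1ccoc1)[OH:4].C/[CH:6]=[N:7]/C>>C[C:5](c1ccoc1)=[O:4].C[CH2:6][NH:7]C`. The step drawn here, read from left to right, is an uncatalysed transfer of two hydrogens from an alcohol to an imine. In the alcohol `C[C@H:5]([OH:4])c1ccoc1`, the reacting carbon C5 is bonded to a methyl group, to a furan ring, to the hydroxyl oxygen O4 and to H5, and O4 also carries H4. The furan is a five-membered ring with one oxygen atom, and C5 is attached to a ring carbon that has no bond to that ring oxygen. As drawn, C5 is a stereocentre. In the imine `C/[CH:6]=[N:7]/C`, C6 carries a methyl group and one hydrogen, N7 carries a methyl group, and a double bond joins C6 to N7. On the product side stand the ketone `C[C:5](=[O:4])c1ccoc1` and the amine `C[CH2:6][NH:7]C`. H5 passes from C5 to C6: H5-C5 breaks and H5-C6 forms. H4 passes from O4 to N7: O4-H4 breaks and H4-N7 forms. C5-O4 rises to a double bond, and C5 in the ketone bears the methyl group, the furan ring and O4, with no stereocentre left there. C6-N7 drops to a single bond, and N7 in the amine bears H4, a methyl group and an ethyl group, whose methylene carbon is C6. By reaction energy is meant the difference between the separate, relaxed molecules of the two sides; the geometries come from B3LYP-D3(BJ)/def2-SVP and stay the same at both levels; electronic energies in the gas phase are used throughout. This step's reaction energy is -11.9 kcal/mol at B3LYP-D3(BJ)/def2-SVP and -9.7 kcal/mol at ωB97M-V/def2-TZVP: a shift of +2.2 kcal/mol. Over 168 counted steps of this class, shifts run from +0.2 kcal/mol to +2.8 kcal/mol in eight cases of ten, with a median of +1.7 kcal/mol; among those counted, this step lies inside that span. On a further step of the class, the reaction energy at ωB97M-V/def2-TZVP is estimated as the one at B3LYP-D3(BJ)/def2-SVP plus 1.7 kcal/mol, usually to within 1.5 kcal/mol (how far the span above reaches from its median); it is the shift's spread that the margin measures: how near either level comes to the true value is another matter. On this step: -11.9 kcal/mol plus 1.7 kcal/mol gives -10.2 kcal/mol, where ωB97M-V/def2-TZVP gives -9.7 kcal/mol, a gap of 0.5 kcal/mol, inside the margin.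

How often such an estimate holds was counted on some computed cases of the class; for further cases it may hold less often.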